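A: On the left of `CC(=O)O/[CH:4]=[CH:6]\[O:8][CH2:2][CH:9]=[CH2:5]>>CC(=O)O[C@@H:4]([CH2:5][CH:9]=[CH2:2])[CH:6]=[O:8]`, C4 bears the acetoxy group and C6 bears O8, the ether oxygen. Both carbons of the C4-C6 double bond therefore carry an oxygen.

B: What stands on the other side of O8?

A: C2, a methylene carbon. It is bonded to C9, and C9 carries a double bond to C5, a methylene end. The reactant is an allyl vinyl ether with an acetoxy group on the vinyl end.

B: And the right-hand side?

A: C4 bears the acetoxy group, C5, C6 and one hydrogen, four different groups on one carbon. C6 and O8 are now an aldehyde. C5 is bonded to C9, and C9 carries a double bond to C2, which has become the methylene end.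

B: So the allyl unit has swapped its point of attachment?

A: Yes. It hangs on O8 by C2 in the reactant and on C4 by C5 in the product. One carbon-carbon bond forms and one carbon-oxygen bond breaks.

B: How are the atoms of those two bonds connected?

A: Through a chain of six atoms: C4, C6, O8, C2, C9, C5. C4 and C5 are its two ends, and O8-C2 lies in its middle. The chain is open in both drawn structures.

B: And at the saddle point?

A: There the reacting atoms form a ring of six atoms, and the ring is a boat.

B: What does the acetoxy group do in all this?

A: It stays on C4 from reactant to product, and none of its own bonds is among those that change.

B: How high is the barrier to this rearrangement?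

A: Energies are electronic, at B3LYP-D3(BJ)/def2-SVP; the barrier is counted from the minimum at the reactant end of the path; each number in a solvent rests on single points at the gas-phase geometries and is set against the gas phase; 0.5 kcal/mol or less counts as about the same. The calculation gives this rearrangement a barrier of 28.7 kcal/mol in the gas phase.

B: With the conductor-like model, acetonitrile lowers the barrier by 1.7 kcal/mol; toluene lowers it by 0.9 kcal/mol.

A: With SMD, acetonitrile lowers the barrier by 1.7 kcal/mol; toluene lowers it by 1.2 kcal/mol.

B: For each solvent the two continuum models, the conductor-like one and SMD, give barriers within 0.5 kcal/mol of each other.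

A: By charge is meant the IAO charge.

B: The labelled atoms are, as drawn, the chain C4, C6, O8, C2, C9 and C5: at them C4-C5 forms, O8-C2 breaks, C6-O8 rises to a double bond, C2-C9 rises to a double bond, C4-C6 drops to a single bond and C9-C5 drops to a single bond.

A: At the transition state the labelled atoms bear 0.21 e more charge, signs aside, than at the reactant end of the path. Of every 100 steps computed alike whose labelled atoms bear over 0.10 e more charge, signs aside, at the transition state, acetonitrile in the conductor-like model lowers the barrier in 64, leaves it about the same in 20 and raises it in 16: this step is one of the 64 with the lower barrier; in SMD acetonitrile lowers this step's barrier.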